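Which bonds have to be made and broken here, and between which labelled atoms? You read them off the reaction as drawn: `COC(OC)[C:8](=[CH2:4])[CH2:6][N+:9](C)(C)[O-:7]>>COC(OC)[C:8]([CH2:4][O:7][N:9](C)C)=[CH2:6]`. As drawn, from left to right, this step is a [2,3]-Meisenheimer rearrangement of an allylic amine oxide. C4-O7 is the bond to make, and C6-N9 is the bond to break.

What do you find at these atoms on the left? Start at C4: a methylene end, joined to C8 by a double bond. C8 bears no hydrogen; its three neighbours are C4, C6 and the carbon of the dimethoxymethyl group, which has one hydrogen and two methoxy groups. C6 is a second methylene, and it links C8 to N9. N9 has four neighbours, C6, O7 and two methyl groups, and it bears the formal positive charge. O7 has N9 as its sole neighbour and bears the formal negative charge. So you have an open chain of five atoms, C4, C8, C6, N9 and O7, with C4 at one end and O7 at the other, and the molecule as a whole is neutral.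

What else has to change? Two bonds keep their atoms and change their order: C8-C6 rises to a double bond, and C4-C8 drops to a single bond.

And on the right? C4 is now a methylene that joins C8 to O7, and C6 is the new methylene end. O7 has two neighbours, C4 and N9, and N9 has three, O7 and its two methyl groups, so neither atom bears a formal charge. The dimethoxymethyl group stands on C8 on both sides, and the nitrogen-oxygen bond is present on both sides.

B3LYP-D3(BJ)/def2-SVP for energies, geometries and harmonic frequencies alike, an ideal gas at 298.15 K and 1 atm; in this class one molecule passes through the saddle point, and barriers count from the reactant at its lowest located minimum. From electronic to Gibbs free energy a barrier adds three changes: zero-point energy, thermal enthalpy, and entropy times minus the temperature. 12.4 kcal/mol in electronic energy, 11.5 kcal/mol in free energy: a correction of -0.9 kcal/mol. In the 33 reactions counted for this class the median correction is -0.9 kcal/mol, four in five from -1.8 kcal/mol to -0.3 kcal/mol; here it lies inside that range. A margin of 0.9 kcal/mol around the electronic barrier less 0.9 kcal/mol took in at least four in five of these reactions: keep it for a further reaction. Here: 11.5 kcal/mol with the median correction, 11.5 kcal/mol by the calculation: 0.0 kcal/mol apart, inside the margin. This step's electronic barrier is better taken from ωB97M-V/def2-TZVP, which on the same geometries gives 23.5 kcal/mol.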